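The first thought on seeing the structures goes to the ring on the left of the arrow and the diatomic on the right. The drawn reaction is `C[N:7]1[C:4](=[O:1])[C:2](=O)[C:5](Cl)=[C:3]1c1cc(F)cc(F)c1>>C/[N:7]=[C:3](\c1cc(F)cc(F)c1)[C:5](Cl)=[C:2]=O.[C-:4]#[O+:1]`. As drawn, from left to right, this step is a loss of carbon monoxide from a pyrrole-2,3-dione to an imidoylketene. The reactant holds a five-membered ring made of one nitrogen and four carbons. Within it, C4 stands between N7 and C2 and bears O1, C2 bears the other carbonyl oxygen, C5 bears chlorine, C3 bears the difluorophenyl group, and N7 bears a methyl group. N7-C4 and C4-C2 break, and C4 departs with O1 as carbon monoxide. In the remaining chain, N7-C3 rises to a double bond, C2-C5 rises to a double bond, and C5-C3 drops to a single bond; in the departing fragment, C4-O1 rises to a triple bond. C2 keeps its oxygen and ends as the central carbon of the ketene unit, bonded to C5. The product is an open chain that still carries the methyl group on N7 and the difluorophenyl group on C3.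

The forecaster pictured the ring electrons reorganizing as C4 lost both of its ring bonds. The forecaster reasoned that these two bonds would be unlike each other. The forecaster argued that C4-C2 would be weakened by the electron-poor carbonyl centres at its two ends. N7-C4 should be stronger, with amide character from donation of the nitrogen lone pair. The forecaster concluded that N7-C4 would stretch only modestly at the transition state, and it expected C4-C2 to be the more stretched of the two. The forecaster judged that opening the ring to an acyclic product and a stable diatomic would carry no heavy overall cost, and it concluded that the transition state would stand central along the path. The forecaster assumed that the substituents on C3 and C5 would lower the barrier only a little. The forecaster argued that a strong amide-type bond and a carbon-carbon bond would both be loosened at once. The forming pi bonds should repay this only in part.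

The calculation locates a transition state with a single imaginary frequency of 198i cm-1. Along the path the bonds change in one stage. Of the stretching of the two breaking bonds in the imaginary mode, N7-C4 makes up 40%; of the stretching of the two breaking bonds in the imaginary mode, C4-C2 makes up 60%. The ring bond to nitrogen comes next. In the reactant ring the calculation finds an N7-C4 distance of 1.39 Å at the reactant end of the path. The optimised transition state has an N7-C4 distance of 2.16 Å at the transition state. The forecast of 1.80 Å for N7-C4 was 0.36 Å too short. The bond between the two carbonyl carbons starts from a C4-C2 distance of 1.56 Å at the reactant end of the path. Its stretched form at the transition state has a C4-C2 distance of 2.29 Å at the transition state. For this other bond, the forecast of 2.10 Å for C4-C2 was 0.19 Å too short.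

The next question is how much bonding remains at that point. Bond orders are Wiberg bond orders in the IAO basis and charges are IAO charges, at B3LYP-D3(BJ)/def2-SVP. For the two breaking bonds, the bond order of N7-C4 at the transition state, 0.26, and that of C4-C2, 0.22, are about the same. The departing fragment has C4-O1 with a bond order of 2.36 at the transition state. In the remaining chain, the transition state shows N7-C3 with a bond order of 1.71, C2-C5 with a bond order of 1.48 and C5-C3 with a bond order of 1.12. Charges give a further view of the same structure. The leaving carbon has 0.38 e on C4 at the reactant end of the path, against 0.19 e on C4 at the transition state. The carbon that keeps its oxygen has 0.30 e on C2 at the reactant end of the path, against 0.43 e on C2 at the transition state. The ring nitrogen has -0.17 e on N7 at the reactant end of the path, against -0.24 e on N7 at the transition state. Progress on the scale of bond orders comes next. N7-C4 has covered 78% of the way to its product bond order, and C4-C2 has covered 75% of the way to its product bond order. On average the two breaking bonds stand at 76% of their change in bond order. On the place of the transition state along the path, the blind forecast that the transition state would be central does not hold: this is a late transition state.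

Energies enter at this point: energies are given in free energy (harmonic, 1 atm) at ωB97M-V/def2-TZVP//B3LYP-D3(BJ)/def2-SVP in the gas phase, unless something else is named, and a barrier is counted from the minimum at the reactant end of the path. The two ends of the step are separated by a reaction energy of 23.9 kcal/mol in free energy (harmonic, 1 atm) between the minima at the two ends of the path at ωB97M-V/def2-TZVP//B3LYP-D3(BJ)/def2-SVP in the gas phase. At this level, the step is more uphill than the forecast of no heavy overall cost suggested. The climb to the transition state is a barrier in free energy (harmonic, 1 atm) above the minimum at the reactant end of the path at ωB97M-V/def2-TZVP//B3LYP-D3(BJ)/def2-SVP in the gas phase that comes to 41.4 kcal/mol. The blind forecast of 35.0 kcal/mol for the barrier in free energy (harmonic, 1 atm) above the minimum at the reactant end of the path at ωB97M-V/def2-TZVP//B3LYP-D3(BJ)/def2-SVP in the gas phase was 6.4 kcal/mol too low.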